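`[CH:6]#[N+:2][S-:9].CC(=O)O[CH:5]=[C:1](C)C>>CC(=O)O[C@@H:5]1[CH:6]=[N:2][S:9][C:1]1(C)C`

`N#CC[C:6]#[N+:2][S-:9].CC(=O)O[CH:5]=[C:1](C)C>>CC(=O)O[C@@H:5]1[C:6](CC#N)=[N:2][S:9][C:1]1(C)C`

The two reactions drawn here belong to one class: read from left to right, each is a 1,3-dipolar cycloaddition of a nitrile sulfide to an alkene.

The single change between the two structures stands on C6: the hydrogen member has a hydrogen atom there, the cyanomethyl member a cyanomethyl group, whose methylene carbon is bonded directly to C6 and carries the cyano group. C6 is itself a reacting atom, one that gains a bond. In each member the first molecule is a nitrile sulfide, the chain C6, N2, S9, with a formal positive charge on N2 and a formal negative charge on S9. The second molecule is the same in both members: an alkene with an acetoxy group and a hydrogen atom on C5 and two methyl groups on C1. Two bonds form, C6-C5 and S9-C1, and no bond breaks as drawn. C5-C1 drops to a single bond. C6-N2, drawn triple in the nitrile sulfide, is drawn double in the product. Each product is a five-membered ring of three carbons, one nitrogen and one sulfur, with no formal charges. In that ring, C5 keeps the acetoxy group, C1 keeps both methyl groups, and C6 keeps the hydrogen atom of the hydrogen member or the cyanomethyl group of the cyanomethyl member.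

No structure is optimised anew for either level: the geometries are those of B3LYP-D3(BJ)/def2-SVP; all barriers here are electronic energies in the gas phase; either member's barrier starts from the separated molecules; a gap is called only where it is larger than 1.0 kcal/mol. At M06-2X/def2-TZVP, the hydrogen member has a barrier of 12.5 kcal/mol and the cyanomethyl member one of 9.3 kcal/mol: the two lie 3.2 kcal/mol apart, and the cyanomethyl member has the lower barrier. The hydrogen member comes to a barrier of 11.3 kcal/mol at ωB97M-V/def2-TZVP, the cyanomethyl member to one of 7.6 kcal/mol, a gap of 3.7 kcal/mol with the cyanomethyl member as the lower. From M06-2X/def2-TZVP to ωB97M-V/def2-TZVP the hydrogen member's barrier moves by -1.2 kcal/mol and the cyanomethyl member's by -1.7 kcal/mol: the gap (the cyanomethyl member's barrier less the hydrogen member's) goes from -3.2 kcal/mol to -3.7 kcal/mol and so moves by 0.5 kcal/mol. With 1,039 pairs of 586 reactions of this class counted, a gap moves by 0.3 kcal/mol in the median where a barrier moves by 1.3 kcal/mol (sizes alone), and by 0.5 kcal/mol or less in eight pairs of ten; where the gap is called at M06-2X/def2-TZVP, in 696 pairs, the order holds at ωB97M-V/def2-TZVP in 641, turns in none and is too close to call in 55; this pair is among those counted. If a further pair of this class is in question, the gap at M06-2X/def2-TZVP carries over to ωB97M-V/def2-TZVP as it is, within 0.5 kcal/mol in eight cases of ten; against a gap's 0.3 kcal/mol, a barrier's own median move is 1.3 kcal/mol: twice as much or more; the 0.5 kcal/mol comes from the spread of the gaps' moves and says nothing of the error of either level. This pair's gap moves by 0.5 kcal/mol, within the allowance of 0.5 kcal/mol; and the order stands: the lower barrier is the cyanomethyl member's at M06-2X/def2-TZVP and at ωB97M-V/def2-TZVP.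

How often such an estimate holds was counted on some computed cases of the class; for further cases it may hold less often.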